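At the reactant end of the path, before any bond has started to change, there are two separate molecules, each with its drawn bonds intact. The reaction as drawn is `C[C:1](=[O:10])[CH:2]=[C:5]=[O:7].c1csc([CH:3]=[O:6])c1>>C[C:1]1=[CH:2][C:5](=[O:7])[O:6][C@H:3](c2cccs2)[O:10]1`. The step drawn here, read from left to right, is a [4+2] cycloaddition of an alpha-oxoketene with a carbonyl compound to a 1,3-dioxin-4-one.

The first molecule is acetylketene. Its chain runs from a methyl group to the ketone carbon C1, which carries O10 as its carbonyl oxygen, then to C2, which bears one hydrogen, and on to the ketene carbon C5. C5 is double-bonded to C2 and to O7, and these are its only two neighbours. The second molecule is an aldehyde on a thiophene ring. Its aldehyde carbon C3 carries one hydrogen, the doubly bonded O6 and the ring carbon next to sulfur.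

The ketene supplies the four atoms O10, C1, C2 and C5, and the aldehyde supplies the two atoms C3 and O6. Two bonds form between these units. O10-C3 is a new bond from the ketone oxygen to the aldehyde carbon, and C5-O6 is a new bond from the ketene carbon to the aldehyde oxygen. No atom is lost, and every atom of both molecules reappears in the product. Within the ketene unit, O10-C1 drops to a single bond, C2-C5 drops to a single bond and C1-C2 rises to a double bond. In the aldehyde, C3-O6 drops to a single bond. O7 stays on C5 as a carbonyl oxygen, drawn doubly bonded at both ends of the reaction.

The product is drawn with a six-membered ring of four carbons and two oxygens. Going round it, the atoms are C1, C2, C5, O6, C3 and O10. C1 keeps its methyl group and also carries O10, and C2 keeps its hydrogen. C5 carries both O7 and O6, so an ester group now stands in the ring. C3 has four neighbours in the product: its hydrogen, the thienyl group, O6 and O10. It is drawn as a stereocentre with one configuration.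

Energies are electronic, at B3LYP-D3(BJ)/def2-SVP in the gas phase, counted from the complex of the two partners; how far a bond has come means the share made of its change in Wiberg bond order between the path's two ends. This step's barrier is 6.8 kcal/mol and its reaction energy -20.6 kcal/mol. At the saddle point O10-C3 measures 2.21 Å (bond order 0.16) and C5-O6 measures 1.97 Å (bond order 0.28). There the two forming bonds have come 23% of their way on the mean; in its class, 136 steps computed alike, the median is 24% and eight of ten lie between 19% and 32%: this step lies inside that span. Halved at the median of their reaction energies, -22.6 kcal/mol, these steps show a median of 22% at the saddle points of the more downhill half and of 27% in the other half: in this class the bonds have come less far at the saddle points of the more downhill steps; this step is of the less downhill half. Its class beside two others computed alike, in the order of their median reaction energies; each gives that median and the median of how far the bonds have come at the saddle points: a reduction of a carbonyl group by a borane (hydride from boron to carbon), 143 steps: -41.0 kcal/mol, 31%; this step's class, 136 steps: -22.6 kcal/mol, 24%; a [2,3]-sigmatropic rearrangement of a propargylic sulfenate to an allenyl sulfoxide, 72 steps: +4.1 kcal/mol, 50%. In this step's class the bonds have come within 8 points of the class's median in eight of ten or more of the steps: so much to allow for on a next step of the class; less far the more downhill that next step is. At the more reliable ωB97M-V/def2-TZVP the median reaction energy for the [2,3]-sigmatropic rearrangement of a propargylic sulfenate to an allenyl sulfoxide would be about -4 kcal/mol in place of +4.1 kcal/mol, so over half of the steps counted for it are downhill, not uphill.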